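On seeing `c1cncc(-c2cc[c:3]([N:9]=[N+:5]=[N-:6])[n:7]c2)c1>>c1cncc(-c2cc[c:3]3[n:9][n:5][n:6][n:7]3c2)c1`, the forecaster reasoned that the lone pair of the ring nitrogen N7 would attack N6, the terminal nitrogen of the azide. The step drawn here, read from left to right, is an azide-tetrazole ring closure. Read the drawing with me. C3 in the pyridine ring carries the azide through N9, N7 is the ring neighbour of C3, and the chain runs on from N9 through N5 to N6. When N7-N6 closes, you get a five-membered ring of C3, N9, N5, N6 and N7, fused to the pyridine ring. A pyridyl group stands para to C3.

What do you want to know next? Three things: how high the barrier is, how long the new bond is at the transition state, and where that transition state sits on the path.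

Take the barrier. The forecaster reasoned that the azide would lose delocalization and that bending the cumulated unit would cost energy. It judged the pyridyl group mildly electron-withdrawing and expected that to make N7 less willing to close. The forecaster inferred a barrier from these three costs.

And the new bond? The forecaster pictured a noticeably bent azide and a partly formed N7-N6 bond at the transition state, and it inferred a distance from that picture.

And the position on the path? The forecaster assumed a roughly thermoneutral closure, so the transition state should sit central.

Now you can put each of these beside the calculation. Unless something else is named, an energy here is an electronic energy at ωB97M-V/def2-TZVP on geometries from B3LYP-D3(BJ)/def2-SVP in the gas phase, and a barrier is counted from the minimum at the reactant end of the path. How high is the climb? The calculation gives a barrier in electronic energy above the minimum at the reactant end of the path at ωB97M-V/def2-TZVP//B3LYP-D3(BJ)/def2-SVP in the gas phase that comes to 20.4 kcal/mol. The blind forecast of 25.0 kcal/mol for the barrier in electronic energy above the minimum at the reactant end of the path at ωB97M-V/def2-TZVP//B3LYP-D3(BJ)/def2-SVP in the gas phase was 4.6 kcal/mol too high. For the step as a whole, you have a reaction energy in electronic energy between the minima at the two ends of the path at ωB97M-V/def2-TZVP//B3LYP-D3(BJ)/def2-SVP in the gas phase that comes to -3.8 kcal/mol. At this level, the closure is more downhill than the roughly thermoneutral one the forecaster assumed.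

What about the new bond? The optimised structure has N7-N6 at 1.97 Å at the transition state. The forecast of 1.95 Å for N7-N6 was 0.02 Å too short, which counts as a hit. For comparison, the closed ring has N7-N6 at 1.35 Å at the product end of the path.

Next come the electrons. By bond order is meant the Wiberg bond order in the IAO basis, by charge the IAO charge, at B3LYP-D3(BJ)/def2-SVP. Where do the changing bonds stand at the saddle point? You find an N7-N6 bond order of 0.45 at the transition state, with a C3-N9 bond order of 1.19 and an N5-N6 bond order of 2.09. N7-N6 has covered 37% of the way to its product bond order. What do the two atoms of the new bond carry? Start with N7, which has -0.31 e on N7 at the reactant end of the path and -0.18 e on N7 at the transition state. Its partner N6 has -0.13 e on N6 at the reactant end of the path and -0.07 e on N6 at the transition state. Along the path the bonds change in one stage. As for the place of the saddle point on the path, the blind forecast that the transition state would be central does not hold: the transition state is early.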